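What is the barrier of the step that joins `CC[C:1](C)=[C:2]=O` and `CCC[CH:6]=[O:9]`, and on what does that number depend?

Two bonds form, C1-C6 and C2-O9. Nothing is lost outright: C1-C2 drops to a single bond, and C6-O9 drops to a single bond. C1 carries a methyl and an ethyl group, and C6 carries a propyl group and a hydrogen. The product `CCC[C@H]1OC(=O)[C@@]1(C)CC` holds a ring of four atoms.

One saddle point lies between these structures, yet its barrier can be quoted as several correct numbers. Two questions are open. How high is the saddle point in each kind of energy? From where is the climb counted? Unless something else is named, an energy here is an electronic energy at ωB97M-V/def2-TZVP on geometries from B3LYP-D3(BJ)/def2-SVP in the gas phase, and a barrier is counted from the separated molecules.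

On that footing the step has a barrier of 26.2 kcal/mol in electronic energy above the separated molecules at ωB97M-V/def2-TZVP//B3LYP-D3(BJ)/def2-SVP in the gas phase. Zero-point energy is the next kind, and with it the same saddle point stands at a barrier of 27.7 kcal/mol in electronic energy with zero-point energy above the separated molecules at ωB97M-V/def2-TZVP//B3LYP-D3(BJ)/def2-SVP in the gas phase. In enthalpy the calculation places it at a barrier of 26.8 kcal/mol in enthalpy above the separated molecules at ωB97M-V/def2-TZVP//B3LYP-D3(BJ)/def2-SVP in the gas phase. The first free energy is the harmonic one, for which the step has a barrier of 41.3 kcal/mol in free energy (harmonic, 1 atm) above the separated molecules at ωB97M-V/def2-TZVP//B3LYP-D3(BJ)/def2-SVP in the gas phase.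

The treatment of low modes after Grimme gives each vibration an entropy between that of a harmonic oscillator and that of a free rotor, the softer the vibration, the closer to the rotor, while zero-point energy and enthalpy stay harmonic. With this treatment the step has a barrier of 41.7 kcal/mol in free energy (low modes after Grimme, 1 atm) above the separated molecules at ωB97M-V/def2-TZVP//B3LYP-D3(BJ)/def2-SVP in the gas phase.

The standard state is the last change of kind. The harmonic free energy now gives a barrier of 39.4 kcal/mol in free energy (harmonic, 1 M) above the separated molecules at ωB97M-V/def2-TZVP//B3LYP-D3(BJ)/def2-SVP in the gas phase. The free energy with low modes after Grimme gives a barrier of 39.8 kcal/mol in free energy (low modes after Grimme, 1 M) above the separated molecules at ωB97M-V/def2-TZVP//B3LYP-D3(BJ)/def2-SVP in the gas phase.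

All of these barriers start from the separated molecules. A second zero lies at the reactant end of the path, where the two partners are together. From it, the electronic energy gives a barrier of 29.5 kcal/mol in electronic energy above the complex of the two partners at ωB97M-V/def2-TZVP//B3LYP-D3(BJ)/def2-SVP in the gas phase. The free energy with low modes after Grimme, from that same zero, gives a barrier of 32.7 kcal/mol in free energy (low modes after Grimme, 1 atm) above the complex of the two partners at ωB97M-V/def2-TZVP//B3LYP-D3(BJ)/def2-SVP in the gas phase.

How far apart do the two zeros lie? Counted from the complex of the two partners the barrier in electronic energy at B3LYP-D3(BJ)/def2-SVP in the gas phase is 5.6 kcal/mol higher than counted from the separated molecules. Keep basis-set superposition in mind: with a double-zeta basis, partners that sit close use each other's basis functions, so the complex and the saddle point both come out a few kcal/mol too low relative to the separated molecules.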